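`CO[C:3]1=[CH:5][C@H:6](c2cccnc2)[C:1]1=O`

How high is the barrier of this step, and which number counts as the barrier? Let us begin with the structures. The reactant has a four-membered ring of carbon atoms. C1 is the carbonyl carbon, and its neighbour C3 carries the methoxy group. C5 bears one hydrogen, and C6 carries a hydrogen and the pyridyl ring. Here is the step as drawn: `CO[C:3]1=[CH:5][C@H:6](c2cccnc2)[C:1]1=O>>CO[C:3](/[CH:5]=[CH:6]\c1cccnc1)=[C:1]=O`. The step drawn here, read from left to right, is an electrocyclic ring opening of a cyclobutenone to a vinylketene. Reading the two sides against each other, the C1-C6 bond breaks, C5-C6 rises to a double bond, C3-C5 drops to a single bond and C1-C3 rises to a double bond.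

What would one expect from the structures alone? The forecaster expected the pyridyl ring to turn inward toward the ketene arm, and that motion should add to the barrier. The forecaster argued that conjugation of that ring with the new C5-C6 double bond would lower the barrier somewhat. The methoxy group on C3 should give little help at the transition state. Opening the four-membered ring should supply the main driving force, but the forecaster thought a ketene a high-energy group. The forecaster guessed a barrier from these terms, and it thought the product would lie above the reactant in electronic energy.

Now we can turn to the calculation. What follows is electronic energy at ωB97M-V/def2-TZVP on geometries from B3LYP-D3(BJ)/def2-SVP in the gas phase wherever nothing else is named, with each barrier counted from the minimum at the reactant end of the path. The step has a barrier in electronic energy above the minimum at the reactant end of the path at ωB97M-V/def2-TZVP//B3LYP-D3(BJ)/def2-SVP in the gas phase that comes to 34.3 kcal/mol. On the climb itself, the blind forecast of 29.0 kcal/mol for the barrier in electronic energy above the minimum at the reactant end of the path at ωB97M-V/def2-TZVP//B3LYP-D3(BJ)/def2-SVP in the gas phase was 5.3 kcal/mol too low.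

That is one number for the saddle point, and other kinds of energy stand beside it. Zero-point motion comes first, and with it the step has a barrier in electronic energy with zero-point energy above the minimum at the reactant end of the path at ωB97M-V/def2-TZVP//B3LYP-D3(BJ)/def2-SVP in the gas phase that comes to 32.5 kcal/mol. Next comes a barrier in enthalpy above the minimum at the reactant end of the path at ωB97M-V/def2-TZVP//B3LYP-D3(BJ)/def2-SVP in the gas phase that comes to 32.5 kcal/mol. Free energy brings a barrier in free energy (harmonic, 1 atm) above the minimum at the reactant end of the path at ωB97M-V/def2-TZVP//B3LYP-D3(BJ)/def2-SVP in the gas phase that comes to 33.2 kcal/mol.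

The treatment of low modes after Grimme places each vibration's entropy between that of a harmonic oscillator and that of a free rotor, closer to the rotor the softer the vibration, while zero-point energy and enthalpy stay harmonic. That treatment gives a barrier in free energy (low modes after Grimme, 1 atm) above the minimum at the reactant end of the path at ωB97M-V/def2-TZVP//B3LYP-D3(BJ)/def2-SVP in the gas phase that comes to 32.7 kcal/mol. The standard state comes last, and the harmonic route gives a barrier in free energy (harmonic, 1 M) above the minimum at the reactant end of the path at ωB97M-V/def2-TZVP//B3LYP-D3(BJ)/def2-SVP in the gas phase that comes to 33.2 kcal/mol. The low-mode route gives a barrier in free energy (low modes after Grimme, 1 M) above the minimum at the reactant end of the path at ωB97M-V/def2-TZVP//B3LYP-D3(BJ)/def2-SVP in the gas phase that comes to 32.7 kcal/mol.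

Now for where the step leads. The path ends with a reaction energy in electronic energy between the minima at the two ends of the path at B3LYP-D3(BJ)/def2-SVP in the gas phase that comes to 10.7 kcal/mol. The step also has a reaction energy in electronic energy between the minima at the two ends of the path at ωB97M-V/def2-TZVP//B3LYP-D3(BJ)/def2-SVP in the gas phase that comes to 14.4 kcal/mol. The blind forecast of 3.0 kcal/mol for the reaction energy in electronic energy between the minima at the two ends of the path at ωB97M-V/def2-TZVP//B3LYP-D3(BJ)/def2-SVP in the gas phase was 11.4 kcal/mol too low.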